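Let us start with what sits on the reacting atoms of `CC(C)(C)[C@H:6]([CH:5]=[CH2:7])[O:4][C:8](C)=[CH2:1]`. C6 carries a tert-butyl group, the ether oxygen O4 and the vinyl group made of C5 and C7. On the other side of O4, C8 bears a methyl group and the methylene end C1. To reach `CC(C)(C)/[CH:6]=[CH:5]\[CH2:7][CH2:1][C:8](C)=[O:4]`, C1-C7 forms and O4-C6 breaks. C8-O4 rises to a double bond, and so does C6-C5. C1-C8 drops to a single bond, and so does C5-C7. At the transition state the reacting atoms form a ring of six atoms, in a boat shape.

What would we say with no computer at hand? The forecaster reasoned that a chair path of such an ether sets the baseline and that the boat should cost something on top through eclipsing along the two changing bonds. It thought that the methyl group on C8 would take a bit off again by donating into the enol ether. For the reaction energy, the forecaster argued that trading the enol ether for a methyl ketone should release a good deal of energy. It expected the cis alkene next to the tert-butyl group to give some of that back.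

Now we need a convention: barriers are counted from the reactant at its lowest located minimum; unless something else is named they are given in electronic energy, in the gas phase, at ωB97M-V/def2-TZVP//B3LYP-D3(BJ)/def2-SVP. For this saddle point the calculation finds a barrier in electronic energy above the reactant at its lowest located minimum at ωB97M-V/def2-TZVP//B3LYP-D3(BJ)/def2-SVP in the gas phase that comes to 39.2 kcal/mol. On the height of the climb, the blind forecast of 32.0 kcal/mol for the barrier in electronic energy above the reactant at its lowest located minimum at ωB97M-V/def2-TZVP//B3LYP-D3(BJ)/def2-SVP in the gas phase came out 7.2 kcal/mol too low. The blind forecast of -17.0 kcal/mol for the reaction energy in electronic energy between the separate, relaxed molecules of the two sides at ωB97M-V/def2-TZVP//B3LYP-D3(BJ)/def2-SVP in the gas phase came out 1.4 kcal/mol too low, which counts as a hit.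

That barrier is one of several correct numbers for this one saddle point, so we go through the kinds of energy. With the vibrations counted at their lowest level, going from electronic energy to electronic energy with zero-point energy at B3LYP-D3(BJ)/def2-SVP in the gas phase moves the barrier, counted from the reactant at its lowest located minimum, by 1.0 kcal/mol, which counts as about the same. One kind further, going from electronic energy to enthalpy at B3LYP-D3(BJ)/def2-SVP in the gas phase lowers the barrier, counted from the reactant at its lowest located minimum, by 1.4 kcal/mol. The free energy of activation is the free-energy difference between saddle point and reactant, with thermal and entropic terms included at a chosen standard state. In the harmonic treatment we get a barrier in free energy (harmonic, 1 atm) above the reactant at its lowest located minimum at ωB97M-V/def2-TZVP//B3LYP-D3(BJ)/def2-SVP in the gas phase that comes to 39.1 kcal/mol. Treating the low modes after Grimme and moving to the other standard state, we arrive at a barrier in free energy (low modes after Grimme, 1 M) above the reactant at its lowest located minimum at ωB97M-V/def2-TZVP//B3LYP-D3(BJ)/def2-SVP in the gas phase that comes to 38.8 kcal/mol.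

There remains the starting point of the count. Counting from where the path itself ends on the reactant side, we have a barrier in electronic energy above the minimum at the reactant end of the path at ωB97M-V/def2-TZVP//B3LYP-D3(BJ)/def2-SVP in the gas phase that comes to 36.7 kcal/mol.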